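What changes in this rearrangement when the propyl group on nitrogen is replaced by an isopropyl group?

Start with what stays the same. Both reactions share one reacting skeleton, drawn here for the propyl member: `CCC[N+:3](=[CH2:9])[B-:8](F)(F)[CH2:4]/[CH:2]=[CH:6]/C>>CCC[N:3]([CH2:9][C@H:6](C)[CH:2]=[CH2:4])[B:8](F)F`. Read the labels across the arrow. The new bond C6-C9 forms, and C4-B8 breaks. In the same step, C2-C4 rises to a double bond, while C6-C2 and N3-C9 each drop to a single bond. Walk around the atoms C9, N3, B8, C4, C2 and C6: the reacting atoms form a ring of six atoms, in both reactions.

The one difference is the group on N3. In the propyl member it is joined to N3 through a methylene carbon; in the isopropyl member it is joined through a carbon that carries two methyl groups. N3 keeps both of its ring neighbours, C9 and B8, from start to finish. C9 gains a bond to C6 and B8 loses its bond to C4, so the group sits next to the atoms that gain or lose a bond, and on neither of them.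

That leaves three questions. How high is the barrier in each member? What do the bonds and charges look like at each transition state? Where does each step end?

Take the barrier to begin with. The setting, unless another is named: electronic energy, ωB97M-V/def2-TZVP//B3LYP-D3(BJ)/def2-SVP, the gas phase, with a barrier measured from the reactant at its lowest located minimum. In the calculation, from the isopropyl member to the propyl member the barrier in electronic energy above the reactant at its lowest located minimum at ωB97M-V/def2-TZVP//B3LYP-D3(BJ)/def2-SVP in the gas phase goes down by 2.0 kcal/mol, from 10.6 kcal/mol to 8.6 kcal/mol.

Now look inside each transition state. For what follows, the bond orders are of Wiberg's kind, in the IAO basis and the charges are IAO charges, at B3LYP-D3(BJ)/def2-SVP. The forming bond C6-C9 ends on C9, a neighbour of N3, so that bond is the one to ask about to begin with. Then comes C4-B8, which ends on B8, the other neighbour of N3. How far has each come in the two members, and what charges sit on the atoms at their ends? Here the two members are about the same in the share of its change in bond order that C6-C9 has made, the share of its change in bond order that C4-B8 has made, the charge on C6, the charge on C4, the charge on B8 and the charge on C9, all at the transition state. Along the path, the transition state is early in both members.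

Where does each step end? The calculation finds that the reaction energy in electronic energy between the reactant and the product, each at its lowest located minimum at ωB97M-V/def2-TZVP//B3LYP-D3(BJ)/def2-SVP in the gas phase for the isopropyl member, -22.6 kcal/mol, and that for the propyl member, -23.0 kcal/mol, are about the same.

One further reading of the two barriers remains: the barrier in electronic energy above the reactant at its lowest located minimum at B3LYP-D3(BJ)/def2-SVP in the gas phase for the isopropyl member, 7.5 kcal/mol, is higher than that for the propyl member, 5.9 kcal/mol.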